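Look at `O=[C:6](CN1C[CH2:1]1)[NH2:2]` as drawn, and take stock of what sits around the reacting atoms. C6 is the carbonyl carbon of a primary amide, and N2 is the amino nitrogen bonded to it. A methylene group links C6 to the nitrogen of a three-membered ring, and C1 is a carbon of that ring, carrying H1. So you have an amide at one end of a short tether and a ring carbon with its hydrogen at the other.

What has to happen to reach `O=[C:6]1CN2C[C@@H:1]21` and `[NH3:2]`? Two bonds break and two form. C1-H1 breaks and N2-C6 breaks. C6-C1 forms and N2-H1 forms. The hydrogen passes from the ring carbon to the amino nitrogen, which departs as ammonia, and the carbonyl carbon takes the place of the hydrogen on C1. In the product the new bond closes a second ring onto the small one. At the saddle point the reacting atoms C1, H1, N2 and C6 form a ring of four atoms.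

The structures of the saddle point and of the minima on both sides were optimised at B3LYP-D3(BJ)/def2-SVP; each other level is a single point on them. How high is the climb, and what number does each level attach to it? A convention comes before any energy: what follows is electronic energy at B3LYP-D3(BJ)/def2-SVP in the gas phase wherever nothing else is named, with each barrier counted from the minimum at the reactant end of the path.

Now the barriers, level by level: keeping the structures of the saddle point and of the minima on both sides as B3LYP-D3(BJ)/def2-SVP gave them, the barrier in electronic energy above the minimum at the reactant end of the path in the gas phase is 86.3 kcal/mol at B3LYP-D3(BJ)/def2-SVP, 87.3 kcal/mol at B3LYP/def2-SVP, 87.8 kcal/mol at M06-2X/def2-TZVP and 85.6 kcal/mol at ωB97M-V/def2-TZVP.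

What about the two ends of the path? The geometry's own level yields a reaction energy in electronic energy between the minima at the two ends of the path at B3LYP-D3(BJ)/def2-SVP in the gas phase that comes to 35.9 kcal/mol. With the dispersion term left off you get a reaction energy in electronic energy between the minima at the two ends of the path at B3LYP/def2-SVP//B3LYP-D3(BJ)/def2-SVP in the gas phase that comes to 34.9 kcal/mol. The next level returns a reaction energy in electronic energy between the minima at the two ends of the path at M06-2X/def2-TZVP//B3LYP-D3(BJ)/def2-SVP in the gas phase that comes to 31.6 kcal/mol. The fourth level has a reaction energy in electronic energy between the minima at the two ends of the path at ωB97M-V/def2-TZVP//B3LYP-D3(BJ)/def2-SVP in the gas phase that comes to 29.3 kcal/mol.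

How do the barriers stand against the geometry's own level? Take the levels in the same order. In electronic energy in the gas phase, the change from B3LYP-D3(BJ)/def2-SVP to B3LYP/def2-SVP//B3LYP-D3(BJ)/def2-SVP moves the barrier, counted from the minimum at the reactant end of the path, by 1.0 kcal/mol, which counts as about the same. In electronic energy in the gas phase, the change from B3LYP-D3(BJ)/def2-SVP to M06-2X/def2-TZVP//B3LYP-D3(BJ)/def2-SVP raises the barrier, counted from the minimum at the reactant end of the path, by 1.5 kcal/mol. In electronic energy in the gas phase, the change from B3LYP-D3(BJ)/def2-SVP to ωB97M-V/def2-TZVP//B3LYP-D3(BJ)/def2-SVP moves the barrier, counted from the minimum at the reactant end of the path, by 0.6 kcal/mol, which counts as about the same.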